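`O=[C:8]1[C@@H:6]2[C@@H](c3ccsc3)C[C@@H:9]([CH:7]=[CH:2]2)[O:1]1`

Look first at what sits on and next to the reacting atoms, because you can read all of it off the drawing. C8 is a carbonyl carbon, joined to the ring oxygen O1 and to C6. O1 is joined in turn to C9, so C8 and O1 form a two-atom bridge between C6 and C9. On one side, C6 and C9 are linked through the alkene carbons C2 and C7. On the other side, the link runs through two carbons: the one next to C6 bears the thienyl group, and the one next to C9 is a methylene. Here is the step as drawn: `O=[C:8]1[C@@H:6]2[C@@H](c3ccsc3)C[C@@H:9]([CH:7]=[CH:2]2)[O:1]1>>O=[C:8]=[O:1].c1cc([C@H]2C[CH:9]=[CH:7][CH:2]=[CH:6]2)cs1`. As drawn, from left to right, this step is a retro-Diels-Alder loss of carbon dioxide from the bicyclic adduct of a 2-pyrone and an alkene.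

Which bonds go? Two bonds break, C6-C8 and C9-O1. In the drawing, C2-C7 drops to a single bond, and C6-C2, C7-C9 and C8-O1 each rise to a double bond. The thienyl group stays on its carbon, in the ring that remains.

What would you expect from these structures alone? The forecaster reasoned that a single transition state would carry the step, with no intermediate on the way. The forecaster argued that C9-O1 would be the weaker and more polarized bond and that the carbonyl would assist its stretching. It concluded that C6-C8 would be the stronger bond and would lag behind. The forecaster reasoned that the step should give off energy and should still need bond stretching. It judged that the transition state would lie roughly midway between the two ends. It also guessed a figure for the barrier.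

Now you can walk along the path. Unless the sentence names something else, read every energy as electronic energy at B3LYP-D3(BJ)/def2-SVP in the gas phase and every barrier as measured from the minimum at the reactant end of the path. Bond orders are Wiberg bond orders in the IAO basis. Keep your eye on C6-C8 and C9-O1: at 3% of the stretch of the path in which the bonds change, the electronic energy at B3LYP-D3(BJ)/def2-SVP in the gas phase is 7.8 kcal/mol above the minimum at the reactant end of the path, with C6-C8 at 1.53 Å (bond order 0.92), C9-O1 at 1.64 Å (0.80).

What shape does the path have? The blind forecast that the path would run in one stage holds: the path runs in one stage.

Do the two bonds change together or one after the other? The forecast that C9-O1 would change before C6-C8 along the path holds: along the path C6-C8 lags behind C9-O1. Look at each bond in turn: C9-O1 has made half of its change by 38% of the stretch of the path in which the bonds change, and C6-C8 has made half of its change by 60% of that stretch.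

Where does the transition state lie? 52% of that stretch lies before the transition state. The blind forecast that the transition state would be central holds: early or late is judged here by the bond orders: on average the two breaking bonds have come 54% of their way at the transition state (early under 40%, late over 60%), which makes it central; the place on the way, in per cent of the stretch, is a second measure.

How high is the climb? One answer is a barrier of 38.3 kcal/mol above the minimum at the reactant end of the path, in electronic energy at ωB97M-V/def2-TZVP//B3LYP-D3(BJ)/def2-SVP in the gas phase. The path itself carries a barrier of 31.5 kcal/mol above the minimum at the reactant end of the path, in electronic energy at B3LYP-D3(BJ)/def2-SVP in the gas phase. The blind forecast of 30.0 kcal/mol for the barrier in electronic energy above the minimum at the reactant end of the path at B3LYP-D3(BJ)/def2-SVP in the gas phase proved 1.5 kcal/mol too low, which counts as a hit.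

Return now to C6-C8 and C9-O1: at 100% of the stretch of the path in which the bonds change, the electronic energy at B3LYP-D3(BJ)/def2-SVP in the gas phase is 10.2 kcal/mol above the minimum at the reactant end of the path, with C6-C8 at 2.37 Å (bond order 0.08), C9-O1 at 2.54 Å (0.02). At 100% of that stretch the path is not yet at its end: the energy there lies 17.6 kcal/mol above the minimum at the product end of the path. The calculation gives a reaction energy of -7.4 kcal/mol between the minima at the two ends of the path, in electronic energy at B3LYP-D3(BJ)/def2-SVP in the gas phase.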